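`CC[C@]1(C)C[C@H:3]2[CH:9]=[CH:1][C@@H:2]1[N:5]=[N:6]2>>CC[C@]1(C)C[CH:3]=[CH:9][CH:1]=[CH:2]1.[N:6]#[N:5]`

`CC(=O)N(C)[C@@]1(C)C[C@@H:3]2[CH:9]=[CH:1][C@H:2]1[N:5]=[N:6]2>>CC(=O)N(C)[C@@]1(C)C[CH:3]=[CH:9][CH:1]=[CH:2]1.[N:6]#[N:5]`

The two reactions shown share their class: either one, taken from left to right as drawn, is a retro-Diels-Alder loss of dinitrogen from the bridged adduct of an azine and an alkene or allene.

A single group separates the two structures: the ethyl member carries an ethyl group on a quaternary ring carbon, and the acetyl(methyl)amino member carries an acetyl(methyl)amino group there, attached through its amide nitrogen. The left-hand side of each reaction is one bicyclic molecule. Its bridgehead carbons C2 and C3 are linked by three bridges: the doubly bonded nitrogens N5 and N6, with N5 on C2 and N6 on C3; the doubly bonded carbons C1 and C9, with C1 on C2 and C9 on C3; and a saturated bridge made up of the quaternary carbon, on C2, and a methylene carbon, on C3. The right-hand side is two molecules: a cyclohexadiene ring and dinitrogen. The bond changes are the same in both reactions. C3-N6 breaks, and N5-C2 breaks. C3-C9 rises to a double bond, and C2-C1 rises to a double bond. C1-C9 drops to a single bond. N6-N5 rises to a triple bond. On each side, the changed group stands next to C2: its quaternary carbon is bonded directly to C2, and the methylene carbon lies between that carbon and C3.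

What is compared throughout is the electronic reaction energy in the gas phase; lower means more negative or less positive, and a lower member is named only where the two differ by more than 1.0 kcal/mol; the same structures, those optimised at B3LYP-D3(BJ)/def2-SVP, are used at both levels; for both members the reaction energy is taken between the separate, relaxed molecules of the two sides, right-hand side less left-hand side.

For the reaction energy at M06-2X/def2-TZVP the calculation returns -39.9 kcal/mol for the ethyl member and -37.8 kcal/mol for the acetyl(methyl)amino member; the difference comes to 2.1 kcal/mol, and the lower value belongs to the ethyl member.

The ethyl member's reaction energy at ωB97M-V/def2-TZVP amounts to -37.9 kcal/mol, the acetyl(methyl)amino member's to -36.0 kcal/mol, so that the ethyl member lies 1.9 kcal/mol lower.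

Run the acetyl(methyl)amino member's reaction forwards and the ethyl member's backwards, on paper: the energy of that exchange is the acetyl(methyl)amino member's reaction energy less the ethyl member's.

From M06-2X/def2-TZVP to ωB97M-V/def2-TZVP, +2.0 kcal/mol is the shift of the ethyl member's reaction energy and +1.8 kcal/mol that of the acetyl(methyl)amino member's; the difference was +2.1 kcal/mol and becomes +1.9 kcal/mol: a change of 0.2 kcal/mol.

Within the class (416 counted pairs from 385 reactions), signs aside, the median is 2.0 kcal/mol for a reaction energy's shift and 0.2 kcal/mol for a difference's change, and 0.3 kcal/mol bounds the change in eight pairs out of ten; ranking is possible at M06-2X/def2-TZVP for 201 pairs: at ωB97M-V/def2-TZVP the ranking comes out the same in 183, opposite in none, too close to call in 18; the pairs counted for the class include this pair.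

If a further pair from the class is to be judged, the difference at M06-2X/def2-TZVP is kept as the estimate at ωB97M-V/def2-TZVP, with 0.3 kcal/mol either way covering eight cases out of ten; of the 201 ranked pairs the ranking survives in 183; for a single reaction energy the median shift is 2.0 kcal/mol: at least twice a difference's 0.2 kcal/mol; whether either level is right in itself, these counts do not say.

The rule, applied to this pair, misses by 0.2 kcal/mol, within the 0.3 kcal/mol allowed; the ethyl member stays the lower member, at M06-2X/def2-TZVP and at ωB97M-V/def2-TZVP.

How often such an estimate holds was counted on some computed cases of the class; for further cases it may hold less often.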